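`[CoH:1]<-1(<-[C-]#[O+])(<-[P:6](c2ccccc2)(c2ccccc2)c2ccccc2)(<-[C-:5]#[O+])<-[CH:3](=[CH2:4]1)CSc1nncc2n1c(COC)nc2`

Same on both sides: the thioether arm with its fused heterocycle and methoxymethyl group hangs on C3, and the ligands around cobalt all stay put. Here is the step, drawn start to end: `[CoH:1]<-1(<-[C-]#[O+])(<-[P:6](c2ccccc2)(c2ccccc2)c2ccccc2)(<-[C-:5]#[O+])<-[CH:3](=[CH2:4]1)CSc1nncc2n1c(COC)nc2>>[Co:1](<-[P:6](c1ccccc1)(c1ccccc1)c1ccccc1)([C@H:3](CSc1n2c(cnn1)cnc2COC)[CH3:4])(<-[C-:5]#[O+])<-[C-]#[O+]`. As drawn, the step is an insertion of an alkene into a cobalt-hydrogen bond that gives the branched alkyl. An arrow in the drawing marks a ligand atom that lends electrons to the metal, and neighbouring carbons with arrows are held side-on as one unit. Read that way, C3 and C4 together make the alkene hold, and H1 sits directly on cobalt. The neural network potential OrbMol v2 gave both energies and geometries; OrbMol v2 imitates ωB97M-V/def2-TZVPD, and a small network trained at that level on similar steps corrected both geometries and energies. In the starting complex Co1 carries triphenylphosphine and two carbon monoxide ligands, alongside the alkene and the hydride H1. C3 is the alkene carbon that carries the arm, C4 is the terminal one, and H1 is the atom to follow. C4-H1 forms while Co1-H1 and Co1-C4 turn into an agostic contact. At the end H1 and C4 are held by Co1 in an agostic contact, which the drawing does not show. At the start P6 stands beside H1 on Co1, and at the end it still stands beside H1. The alkene starts turned across the bond from Co1 to H1 and has not fully lined up at the transition state. This is one step of the cycle, from a complex treated as formed. Setup notes for the margin: one arrangement of the ligands was computed, and no other reactive group of the molecule was tried. All three points were computed as singlets, and the electronic energies include no zero-point energy, and a hydrogen moves in this step.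

The forecaster had the structures, the type of step, the method and a remark on the start, and no number. The forecaster read the start as a crowded, electron-rich cobalt centre, with the phosphine donating strongly and the two carbon monoxide ligands taking back density while leaving Co1-H1 reasonably hydridic. It reasoned that the alkene, out of line with Co1-H1, had to turn before H1 could reach C4, and it judged that this turn cost some energy, as the alkene gave up back-bonding and moved past the bulky phosphine. It expected C3 to end up as the metal-bound secondary carbon, which put the substituted carbon and its arm near the crowded metal and raised the barrier somewhat, with P6 beside H1 adding pressure even as its donation helped H1 migrate. The forecaster therefore placed the barrier slightly above that of a simple unhindered alkene. It judged the product formally unsaturated, with an open site and a secondary alkyl that gained little, and it reasoned that an agostic contact from the new methyl group or some relief of crowding recovered part of the cost, leaving the step slightly downhill. For the saddle point it expected a compact three-centre arrangement, with H1 still near cobalt, Co1-H1 stretched only a little and C4-H1 still long.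

Now the calculation. Barriers count from the starting minimum, in gas-phase electronic energy. It gives a 9.0 kcal/mol barrier. The barrier belongs to one initial conformer. Counted from the start, the final form is 4.1 kcal/mol lower. That leaves 13.1 kcal/mol for the reverse step. Where does H1 sit along the way? Co1-H1 goes from 1.46 Å at the start to 1.48 Å at the transition state and to 1.75 Å at the end. C4-H1 is 1.70 Å at the saddle and 1.16 Å at the end. Co1-C4 is 2.03 Å at the start, 2.08 Å at the saddle point and 2.20 Å at the end. What becomes of the old alkene and the carbon that keeps the metal? C3-C4 is 1.40 Å at the start, 1.41 Å in the transition structure and 1.50 Å at the end, and Co1-C3 passes from 2.05 Å in the transition state to 1.95 Å at the end. Does a carbonyl ligand feel any of this? At the start Co1-C5 is 1.81 Å, at the transition state 1.77 Å, at the end 1.75 Å. What shape does the moving part take? At the transition state the angle C3-Co1-H1 comes to 87°, and at the saddle point the angle Co1-H1-C4 comes to 82°.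

Now the verdicts. The guess for the barrier, 13.0 kcal/mol, was 4.0 kcal/mol too high, and the guess for end minus start, -3.0 kcal/mol, proved 1.1 kcal/mol too high. Then the geometry. On C4-H1 in the transition state the forecaster offered 1.63 Å, which is 0.07 Å too short. The guess for Co1-H1 in the transition state, 1.55 Å, came out 0.07 Å too long. The calculation did not choose which carbon ends on cobalt; the drawing set it.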